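In `[BH3-:5][NH3+:3].C[C:6](C)=[N:8]c1ccccc1Cl>>[BH2:5][NH2:3].C[CH:6](C)[NH:8]c1ccccc1Cl` two bonds have to be made, H3-N8 and H5-C6, and two have to be broken, H3-N3 and B5-H5. The partner on the left is ammonia borane: B5 carries three hydrogens, H5 among them, N3 carries three, H3 among them, and B5 and N3 are bonded to each other. As drawn, B5 bears a formal negative charge and N3 a formal positive one. The other partner is an imine: C6 carries two methyl groups and a double bond to N8, and N8 carries a benzene ring with a chlorine on the ring carbon next to the one attached to N8. Read across the arrow, H5 leaves B5 and ends on C6, and H3 leaves N3 and ends on N8. C6-N8 drops to a single bond, so C6 becomes the central carbon of an isopropyl group and N8 the nitrogen of a secondary amine. The remaining fragment has B5 joined to N3 with two hydrogens on each atom, and it is drawn with no formal charges. The chlorine, the methyl groups and the ring carbons keep all their bonds as drawn. All of these changes belong to one step, with one saddle point on the path from the complex of the two partners to the products. The drawn structures fix where each atom starts and where it ends, and they leave open the height of that saddle point. How high is it?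

Each number in a solvent rests on single points at the gas-phase geometries, in electronic energy at B3LYP-D3(BJ)/def2-SVP, and is set against the gas phase; the barrier is counted from the complex of the two partners; up to 0.5 kcal/mol counts as about the same. For this exchange of H5 and H3 the calculation finds a barrier of 21.2 kcal/mol in the gas phase. In acetonitrile the conductor-like model raises the barrier by 5.5 kcal/mol and SMD raises it by 6.8 kcal/mol. H3 stands on N3 in the reactant as drawn and on N8 in the product as drawn. In toluene the conductor-like model raises the barrier by 3.1 kcal/mol and SMD raises it by 3.6 kcal/mol. H5 stands on B5 in the reactant as drawn and on C6 in the product as drawn. In the conductor-like model the barrier comes out 2.4 kcal/mol higher in acetonitrile than in toluene. The charges are IAO charges. The named atoms are, as drawn, the boron B5 and the nitrogen N3 of ammonia borane with their hydrogens H5 and H3, and the carbon C6 and the nitrogen N8 of the imine; at them H3-N8 and H5-C6 form, H3-N3 and B5-H5 break, and C6-N8 drops to a single bond. At the transition state the named atoms bear about as much charge, signs aside, as at the reactant end of the path. Of every 100 steps computed alike whose named atoms bear about as much charge, signs aside, at the transition state, acetonitrile in the conductor-like model lowers the barrier in 46, leaves it about the same in 36 and raises it in 18: this step is one of the 18 with the higher barrier; in SMD acetonitrile raises this step's barrier.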